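`C[N+:9](=[CH2:1])[CH-:4]/[CH:6]=[C:10](/F)[CH3:5]`

The bonds to be made and broken are H5-C1, which forms, and H5-C5, which breaks, in the reaction `C[N+:9](=[CH2:1])[CH-:4]/[CH:6]=[C:10](/F)[CH3:5]>>C[N:9]([CH3:1])/[CH:4]=[CH:6]\[C:10](F)=[CH2:5]`. The step drawn here, read from left to right, is a [1,6] shift of hydrogen from a methyl group, cis to the dipole on the far carbon of the vinyl group, to the methylene end of a vinyl azomethine ylide, giving an N-methyl-1-aminodiene. The reactant is an azomethine ylide: N9 carries a formal positive charge and a methyl group, and is joined by a double bond to the methylene carbon C1 and by a single bond to C4, which carries a formal negative charge and one hydrogen. C4 is bonded to C6, and C6 is joined by a double bond to C10. C10 bears fluorine and the methyl carbon C5, which holds H5. In the neutral product, C1 is a new methyl group on N9. N9-C1 drops to a single bond, C6-C4 rises to a double bond, C10-C6 drops to a single bond, and C5-C10 rises to a double bond. On geometries from B3LYP-D3(BJ)/def2-SVP throughout: electronic energies in the gas phase, with barriers from the reactant at its lowest located minimum. From B3LYP-D3(BJ)/def2-SVP to B3LYP-D3(BJ)/def2-TZVP this step's barrier goes from 6.5 kcal/mol to 9.0 kcal/mol: by +2.5 kcal/mol. The median move among 127 steps of its class computed alike is +2.2 kcal/mol; eight of ten are found in the span from +1.8 kcal/mol to +2.5 kcal/mol: this step lies at the upper edge of that span. The B3LYP-D3(BJ)/def2-TZVP barrier of a next step computed alike is estimated from its B3LYP-D3(BJ)/def2-SVP barrier by adding the class's median, and 0.4 kcal/mol is the allowance: eight of ten or more of the counted steps lay inside. Left as they are, this step's two barriers are 2.5 kcal/mol apart; the sum comes to 8.7 kcal/mol with the median, 0.3 kcal/mol away: within the allowance. This step belongs to the 127 steps counted.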